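`Clc1ccccc1[N:1]=[N+:4]=[N-:3].C[C:7]#[C:8]Br`

Two bonds have to be made here, N1-C8 and N3-C7, and no bond of the drawn structures has to be cut outright. The partners are the aryl azide `Clc1ccccc1[N:1]=[N+:4]=[N-:3]` and the bromoalkyne `C[C:7]#[C:8]Br`, and what comes out is the triazole `C[c:7]1[n:3][n:4][n:1](-c2ccccc2Cl)[c:8]1Br`.

Reading the labels helps to keep the pieces of the puzzle straight. N1 is the azide nitrogen that carries the chlorophenyl ring. N4 is the middle nitrogen, drawn with a positive charge, and N3 is the outer one, drawn with a negative charge. In the alkyne, C7 carries the methyl group and C8 carries the bromine. In the product, then, the bromine-bearing carbon is joined to the nitrogen that holds the aryl group, and the methyl-bearing carbon is joined to the outer nitrogen. The ring of the drawn product has five members: three nitrogens and two carbons. The triple bond of the alkyne ends up as a ring bond of the triazole.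

That leaves a few plain questions. Does the ring close in a single pass, or is there a stop on the way? Where along the bond changes does the top of the hill lie? How far has each of the two new bonds come there? And how high is the hill?

Some bookkeeping comes ahead of the answers: the charges are IAO charges and the bond orders are of Wiberg's kind, in the IAO basis. On the shape of the route, the path runs in one stage. As for the top of the hill, the transition state comes at 28% of the stretch of the path in which the bonds change, and judged by how far the bond changes have come, the transition state is early. For the two new bonds at that spot, N3-C7 and N1-C8 are about equally far along at the transition state.

Now the height. For all energies in what follows, the level is B3LYP-D3(BJ)/def2-SVP in the gas phase and the energies are given in electronic energy, unless something else is named; a barrier is counted from the complex of the two partners. The calculation gives a barrier in electronic energy above the complex of the two partners at B3LYP-D3(BJ)/def2-SVP in the gas phase that comes to 21.8 kcal/mol. A single-point check on the same geometries returns a barrier in electronic energy above the complex of the two partners at ωB97M-V/def2-TZVP//B3LYP-D3(BJ)/def2-SVP in the gas phase that comes to 24.7 kcal/mol.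

With the summit placed, it is worth walking on toward the product and looking at the two nitrogen-carbon distances on the far side of it. What do the gaps between azide ends and alkyne carbons look like in the middle of the stretch, and where does the energy stand there? In the computed path, at 52% of the stretch of the path in which the bonds change the electronic energy at B3LYP-D3(BJ)/def2-SVP in the gas phase is 13.1 kcal/mol above the complex of the two partners, with N1-C8 at 2.00 Å (bond order 0.52), N3-C7 at 1.87 Å (0.64).

The midpoints of the two bonds can be pinned down on the same scale. According to the bond orders, N1-C8 reaches half of its change at 58% of the stretch of the path in which the bonds change, while N3-C7 reaches half of its change at 53% of that stretch.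

What remains is the product end. The thing to look at there is whether the two contacts have reached the lengths of ordinary ring bonds, and where the energy stands once the five-membered ring is in place. Close to the end of the route, at 98% of the stretch of the path in which the bonds change the electronic energy at B3LYP-D3(BJ)/def2-SVP in the gas phase is 45.1 kcal/mol below the complex of the two partners, with N1-C8 at 1.46 Å (bond order 1.12), N3-C7 at 1.39 Å (1.25).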